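`[CH:8]#[N+:7][S-:4].CC(=O)O[CH:3]=[C:2](C)C`

The same alkene partner, `CC(=O)O[CH:3]=[C:2](C)C`, enters both reactions: C3 carries the acetate oxygen and a hydrogen, C2 carries two methyl groups, and C3 and C2 share a double bond. The other partner is built alike in both reactions around a chain of three atoms, C8, N7 and S4, with a triple bond drawn between C8 and N7, a formal positive charge on N7 and a formal negative charge on S4. The reaction as drawn for the hydrogen member is `[CH:8]#[N+:7][S-:4].CC(=O)O[CH:3]=[C:2](C)C>>CC(=O)O[C@@H:3]1[CH:8]=[N:7][S:4][C:2]1(C)C`. Two bonds form, C8-C3 and S4-C2, and C3-C2 drops to a single bond. The product `CC(=O)O[C@@H:3]1[CH:8]=[N:7][S:4][C:2]1(C)C` holds a five-membered ring with a carbon-nitrogen double bond, and the ester group stays on C3.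

One thing differs, the group on C8. The hydrogen member has hydrogen there, in `[CH:8]#[N+:7][S-:4]`; the cyanomethyl member has a cyanomethyl group, in `N#CC[C:8]#[N+:7][S-:4]`, and ends in `CC(=O)O[C@@H:3]1[C:8](CC#N)=[N:7][S:4][C:2]1(C)C`. The varied group sits directly on an atom that gains a bond, and N7 stands between that atom and S4. What does this group do to the barrier? How long is the forming bond at the substituted carbon at the transition state? Does the other new bond, at the sulfur end, respond as well? How far has each bond come, and where does the step end?

The level is ωB97M-V/def2-TZVP//B3LYP-D3(BJ)/def2-SVP in the gas phase and the energies are given in electronic energy, unless something else is named; a barrier is counted from the separated molecules. In the calculation, going from the hydrogen member to the cyanomethyl member lowers the barrier in electronic energy above the separated molecules at ωB97M-V/def2-TZVP//B3LYP-D3(BJ)/def2-SVP in the gas phase by 3.7 kcal/mol, from 11.3 kcal/mol to 7.6 kcal/mol.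

The two transition states come next. Bond orders are Wiberg bond orders in the IAO basis, at B3LYP-D3(BJ)/def2-SVP. The varied group stands on C8. The bond to look at next is C8-C3. In the optimised structures, C8-C3 at the transition state of the hydrogen member, 2.17 Å, is shorter than that bond at the transition state of the cyanomethyl member, 2.23 Å. The sulfur end comes next, with S4-C2, and with it the progress of each new bond. The two members are about the same in the S4-C2 distance, the share of its change in bond order that C8-C3 has made and the share of its change in bond order that S4-C2 has made, all at the transition state. As for the place on the path, the transition state is early in both members.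

The remaining question concerns the end of the step, the ring with its two new bonds. By the calculation, the reaction energy in electronic energy between the separate, relaxed molecules of the two sides at ωB97M-V/def2-TZVP//B3LYP-D3(BJ)/def2-SVP in the gas phase for the cyanomethyl member, -58.4 kcal/mol, is lower than that for the hydrogen member, -51.1 kcal/mol. The pair can also be read at a second level, and on that reading the barrier in electronic energy above the separated molecules at B3LYP-D3(BJ)/def2-SVP in the gas phase for the cyanomethyl member, 1.6 kcal/mol, is lower than that for the hydrogen member, 6.5 kcal/mol.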